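`C#[C:1][C:8](C)(N)[CH2:5][C:6](=O)O`

The reacting carbon C8 is a quaternary centre: it carries a methyl group, an amino group, the ethynyl group through C1, and the methylene carbon C5. C5 links C8 to C6, the carbon of a carboxylic acid group with its carbonyl oxygen and hydroxyl group. C1 is the inner carbon of the alkyne, and its terminal partner takes no part in the bond changes. As drawn, the reaction is `C#[C:1][C:8](C)(N)[CH2:5][C:6](=O)O>>C[C:8](N)=[CH2:5].C#[C:1][C:6](=O)O`. Across the arrow, C6-C1 forms, C8-C1 breaks, C5-C6 breaks, and C8-C5 rises to a double bond. The methyl and amino groups stay on C8, the two oxygens stay on C6, and C5 keeps both its hydrogens. The ethynyl group has thus moved from C8 to C6, and the molecule has come apart into the alkene `C=C(C)N` and the acid `C#CC(=O)O`.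

From these structures one would expect a hard step. The forecaster reasoned that the four reacting atoms would form a tight cyclic array with poor orbital overlap. It argued that the products would bring no strong new stabilization. The forecaster concluded that the barrier would be very high. The forecaster reasoned that the amino group on C8 would donate its lone pair as C8-C1 loosened. It reasoned that C8 could then tolerate a developing positive charge and that C1 would depart with anion-like character. The forecaster thought C6 electrophilic because of its carbonyl oxygen and hydroxyl group. C6 should be the natural acceptor for C1, and C1 should swing across to it. The forecaster expected C8-C1 to stretch first. C5-C6 should give way only once C1 was essentially attached to C6. The transition state would then lie where C1 stood roughly midway between C8 and C6, a central place in the forecaster's view. The forecaster pictured the cleavage of C5-C6 as still to come at that point. It concluded that the path would run in two stages, migration and then fragmentation.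

Following the path calls for a common scale. Barriers are counted from the minimum at the reactant end of the path; unless something else is named they are given in electronic energy, in the gas phase, at B3LYP-D3(BJ)/def2-SVP. For the bonds, by bond order is meant the Wiberg bond order in the IAO basis. Three bonds carry the account from here: C6-C1, C8-C1 and C5-C6. What do they look like on the way up?

25% into the stretch of the path in which the bonds change, the electronic energy at B3LYP-D3(BJ)/def2-SVP in the gas phase stands at 53.6 kcal/mol above the minimum at the reactant end of the path; C6-C1 is 2.17 Å long (bond order 0.17), C8-C1 is 2.12 Å long (0.50), C5-C6 is 1.52 Å long (0.93).

Where does the transition state lie? The transition state comes at 44% of the stretch of the path in which the bonds change. The ring of C8, C1, C6 and C5 is the thing to look at there. 44% into the stretch of the path in which the bonds change, the electronic energy at B3LYP-D3(BJ)/def2-SVP in the gas phase stands at 66.9 kcal/mol above the minimum at the reactant end of the path; C6-C1 is 1.86 Å long (bond order 0.55), C8-C1 is 2.37 Å long (0.15), C5-C6 is 1.56 Å long (0.88). By both length and bond order, C1 has moved further towards C6 than the roughly midway position that the forecaster expected.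

How high is this saddle point? The climb to the transition state comes out as a barrier in electronic energy above the minimum at the reactant end of the path at B3LYP-D3(BJ)/def2-SVP in the gas phase that comes to 66.9 kcal/mol, next to a barrier in electronic energy above the minimum at the reactant end of the path at ωB97M-V/def2-TZVP//B3LYP-D3(BJ)/def2-SVP in the gas phase that comes to 68.5 kcal/mol. The blind forecast of 48.0 kcal/mol for the barrier in electronic energy above the minimum at the reactant end of the path at B3LYP-D3(BJ)/def2-SVP in the gas phase came out 18.9 kcal/mol too low.

How far has each bond come at the saddle point? At the transition state, C5-C6 is less advanced than C8-C1, and at the transition state, C5-C6 is less advanced than C6-C1. On the position of the saddle point, the blind forecast that the transition state would be central holds: judged by how far the bond changes have come, the transition state is central.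

Do the bonds change together or one after the other? C8-C1 reaches half of its change at 25% of the stretch of the path in which the bonds change, C6-C1 reaches half of its change at 42% of that stretch, and C5-C6 reaches half of its change at 77% of that stretch. Along the path C5-C6 lags behind C6-C1. The sequence of the two breaking bonds: the blind forecast that C8-C1 would change before C5-C6 along the path holds: along the path C8-C1 changes before C5-C6. The forecast that the path would run in two stages does not hold: the path has a single stage.

Near the close of the stretch, the bond to watch is C5-C6, which ties the two fragments to each other.

99% into the stretch of the path in which the bonds change, the electronic energy at B3LYP-D3(BJ)/def2-SVP in the gas phase stands at 33.6 kcal/mol above the minimum at the reactant end of the path; C6-C1 is 1.46 Å long (bond order 1.01), C8-C1 is 2.83 Å long (0.01), C5-C6 is 2.29 Å long (0.14). The point at 99% of that stretch is not the path's end: its energy stands 16.2 kcal/mol above the minimum at the product end of the path. The calculation gives a 17.4 kcal/mol reaction energy in electronic energy between the minima at the two ends of the path at B3LYP-D3(BJ)/def2-SVP in the gas phase.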